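`C[C@@H]1C[C@:1]2(C)[N:3]=[N:8][C@H:4]1[N:6]=[N:7]2`

I start with what sits on the atoms that matter. Two carbons are bridgeheads here, C1 and C4. C1 carries a methyl group and has no hydrogen. C4 carries one hydrogen and nothing else outside the cage. Three bridges join these two carbons, and each bridge has two atoms. One bridge is the azo unit N3 and N8. Another is the azo unit N6 and N7. The third consists of a methylene bonded to C1 and a methine carbon bonded to C4. That methine carbon bears a second methyl group. So the two bridgeheads differ, and the carbon bridge differs at its two ends as well. N3 and N7 are bonded to C1. N8 and N6 are bonded to C4.

Here is the step as drawn: `C[C@@H]1C[C@:1]2(C)[N:3]=[N:8][C@H:4]1[N:6]=[N:7]2>>C[C@@H]1C[C:1](C)=[N:3][N:8]=[CH:4]1.[N:6]#[N:7]`.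

The step drawn here, read from left to right, is a retro-Diels-Alder loss of dinitrogen from the bicyclic adduct of an azine and an alkene.

Now I read the bonds, one at a time. C1-N7 breaks. N6-C4 breaks. Those are the only two bonds that break. N6 and N7 leave as dinitrogen, drawn with a triple bond. C1-N3 rises to a double bond. C4-N8 rises to a double bond. N8-N3 drops to a single bond. The carbon bridge stays as it is. The product ring as drawn has six members. That is my inventory, and I commit to it.

The forecaster reasoned from these structures that the two ends would differ. It expected C1-N7 to lengthen ahead of N6-C4, since the methylated C1 should carry developing radical or partial positive character better than C4. The forecaster thought the path would run in a single stage, with no discrete intermediate. The second bond should go at once when the first was well extended. The forecaster judged the step strongly exothermic, so the transition state should come early. The barrier should be the price of stretching two bridgehead carbon-nitrogen bonds unevenly, and the forecaster attached a number to that price.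

Now I walk the path, and I fix my yardsticks first. The level is B3LYP-D3(BJ)/def2-SVP in the gas phase and the energies are given in electronic energy, unless something else is named; a barrier is counted from the minimum at the reactant end of the path. The charges are IAO charges and the bond orders are of Wiberg's kind, in the IAO basis.

Where on the path is the summit? The transition state comes at 30% of the stretch of the path in which the bonds change. I stop at that spot and look at the two bonds that I marked as breaking.

30% into the stretch of the path in which the bonds change, the electronic energy at B3LYP-D3(BJ)/def2-SVP in the gas phase stands at 9.9 kcal/mol above the minimum at the reactant end of the path; C1-N7 is 1.84 Å long (bond order 0.53), N6-C4 is 1.79 Å long (0.58).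

How high is the summit? The calculation finds a barrier of 9.9 kcal/mol in electronic energy above the minimum at the reactant end of the path at B3LYP-D3(BJ)/def2-SVP in the gas phase. Next to it I set a barrier of 12.8 kcal/mol in electronic energy above the minimum at the reactant end of the path at ωB97M-V/def2-TZVP//B3LYP-D3(BJ)/def2-SVP in the gas phase.

The blind forecast of 29.0 kcal/mol for the barrier in electronic energy above the minimum at the reactant end of the path at B3LYP-D3(BJ)/def2-SVP in the gas phase came out 19.1 kcal/mol too high. As for the place of the summit, the blind forecast that the transition state would be early does not hold: judged by how far the bond changes have come, the transition state is central.

Next I ask how the two breaking bonds share the work. Do they go together, or one after the other? At the transition state, C1-N7 and N6-C4 are about equally far along. I follow each bond on its own. C1-N7 is half changed at 34% of the stretch of the path in which the bonds change, and N6-C4 is half changed at 36% of that stretch. Regarding the sequence, the blind forecast that C1-N7 would change before N6-C4 along the path stays open: the calculation does not settle it.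

And the shape of the whole path? The forecast that the path would run in one stage holds: along the path the bonds change in one stage.

I move past the summit. What is left of the two bridgehead bonds at the next stop?

75% into the stretch of the path in which the bonds change, the electronic energy at B3LYP-D3(BJ)/def2-SVP in the gas phase stands at 9.6 kcal/mol below the minimum at the reactant end of the path; C1-N7 is 2.27 Å long (bond order 0.10), N6-C4 is 2.24 Å long (0.12).

The point at 75% of that stretch is not the path's end: its energy stands 25.3 kcal/mol above the minimum at the product end of the path. The calculation gives a -34.9 kcal/mol reaction energy in electronic energy between the minima at the two ends of the path at B3LYP-D3(BJ)/def2-SVP in the gas phase.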